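How do the four paths open to the diene `C=CC(=C)CC` and the dienophile `CC(=O)/C=C/Cl` compare at their transition states?

All four paths start from the same two molecules. In `CC[C:6]([CH:4]=[CH2:2])=[CH2:7]` the ethyl group stands on C6, and C2 and C7 are the two terminal carbons. In `CC(=O)/[CH:1]=[CH:9]/Cl` the acetyl group stands on C1 and the chlorine on C9. What differs is which end of the one molecule meets which end of the other, and the name of the approach. On the para paths C2-C1 and C7-C9 form: `CC[C:6]([CH:4]=[CH2:2])=[CH2:7].CC(=O)/[CH:1]=[CH:9]/Cl>>CC[C:6]1=[CH:4][CH2:2][C@@H:1](C(C)=O)[C@H:9](Cl)[CH2:7]1`. On the meta paths C2-C9 and C7-C1 form: `CC[C:6]([CH:4]=[CH2:2])=[CH2:7].CC(=O)/[CH:1]=[CH:9]/Cl>>CC[C:6]1=[CH:4][CH2:2][C@@H:9](Cl)[C@H:1](C(C)=O)[CH2:7]1`. Each pairing comes under two names, exo and endo, and this makes four paths: exo para, exo meta, endo para and endo meta. Whichever the pairing, a six-membered ring results: C4-C6 rises to a double bond, while C2-C4, C6-C7 and C1-C9 drop to single bonds. On every path the reacting atoms form a ring of six atoms at the transition state.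

How far has each new bond come on each path? How high is each barrier? Do the barriers part far enough to name one path? What sets the transition states apart?

Bond orders are Wiberg bond orders in the IAO basis, at B3LYP-D3(BJ)/def2-SVP. The optimised saddle point of the para pairing under the exo name shows 2.47 Å for C2-C1 and 2.09 Å for C7-C9 at the transition state of the exo para path. In bond order, C2-C1 stands at 27% of its change in bond order, and C7-C9 stands at 44% of its change in bond order. The meta pairing under the same name has 2.11 Å for C2-C9 and 2.45 Å for C7-C1 at the transition state of the exo meta path. On the same count, C2-C9 stands at 41% of its change in bond order, and C7-C1 stands at 27% of its change in bond order. Turning to the endo name, the para pairing shows 2.53 Å for C2-C1 and 2.07 Å for C7-C9 at the transition state of the endo para path. In bond order, C2-C1 stands at 22% of its change in bond order, and C7-C9 stands at 45% of its change in bond order. The meta pairing there has 2.08 Å for C2-C9 and 2.44 Å for C7-C1 at the transition state of the endo meta path. On the same count, C2-C9 stands at 46% of its change in bond order, and C7-C1 stands at 26% of its change in bond order.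

Now the barriers. Here the level is ωB97M-V/def2-TZVP//B3LYP-D3(BJ)/def2-SVP in the gas phase, energies are told in electronic energy and a barrier is measured from the separated molecules, save where something else is named. The calculation gives a barrier on the exo para path of 16.9 kcal/mol in electronic energy above the separated molecules at ωB97M-V/def2-TZVP//B3LYP-D3(BJ)/def2-SVP in the gas phase. Next comes a barrier on the exo meta path of 17.5 kcal/mol in electronic energy above the separated molecules at ωB97M-V/def2-TZVP//B3LYP-D3(BJ)/def2-SVP in the gas phase. Then comes a barrier on the endo para path of 16.1 kcal/mol in electronic energy above the separated molecules at ωB97M-V/def2-TZVP//B3LYP-D3(BJ)/def2-SVP in the gas phase. The remaining path has a barrier on the endo meta path of 16.2 kcal/mol in electronic energy above the separated molecules at ωB97M-V/def2-TZVP//B3LYP-D3(BJ)/def2-SVP in the gas phase.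

Can the two endo paths be told apart? The barrier in electronic energy above the separated molecules at ωB97M-V/def2-TZVP//B3LYP-D3(BJ)/def2-SVP in the gas phase of the endo meta path and that of the endo para path lie 0.1 kcal/mol apart, which counts as about the same. The endo para path and the endo meta path lie too close to name a winner. The spread comes to a range of 1.4 kcal/mol between the lowest and the highest value of the barrier in electronic energy above the separated molecules at ωB97M-V/def2-TZVP//B3LYP-D3(BJ)/def2-SVP in the gas phase in the series. Taken pair by pair, for the para pairing, the barrier in electronic energy above the separated molecules at ωB97M-V/def2-TZVP//B3LYP-D3(BJ)/def2-SVP in the gas phase on the endo para path, 16.1 kcal/mol, and that on the exo para path, 16.9 kcal/mol, are about the same. For the meta pairing, the barrier in electronic energy above the separated molecules at ωB97M-V/def2-TZVP//B3LYP-D3(BJ)/def2-SVP in the gas phase on the endo meta path, 16.2 kcal/mol, is lower than that on the exo meta path, 17.5 kcal/mol. Among the exo paths, the barrier in electronic energy above the separated molecules at ωB97M-V/def2-TZVP//B3LYP-D3(BJ)/def2-SVP in the gas phase on the exo para path, 16.9 kcal/mol, and that on the exo meta path, 17.5 kcal/mol, are about the same.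

Do the two sides of the reaction differ from path to path? In rising order of the reaction energy in electronic energy between the separate, relaxed molecules of the two sides at ωB97M-V/def2-TZVP//B3LYP-D3(BJ)/def2-SVP in the gas phase: the endo meta path, -49.3 kcal/mol, and the endo para path, -49.3 kcal/mol, and the exo meta path, -49.3 kcal/mol, and the exo para path, -49.3 kcal/mol, about the same.

Then the transition states themselves. Which of the two new bonds has come further on the para paths? C7-C9 is further along than C2-C1 at the transition state of the exo para path, and at the transition state of the endo para path, C2-C1 is less advanced than C7-C9. And on the meta pairing? C2-C9 is further along than C7-C1 at the transition state of the endo meta path. Where on the way from the two molecules to the ring do the saddle points stand? The transition state is early in all four paths.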